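`C=C/[CH:4]=[N+:3](/C)[CH2-:6].FC(F)(F)[CH:1]=[CH2:9]>>C=C[C@@H:4]1[N:3](C)[CH2:6][CH2:9][C@H:1]1C(F)(F)F`

`C=C/[CH:4]=[N+:3](/C)[CH2-:6].C[Se][CH:1]=[CH2:9]>>C=C[C@H:4]1[N:3](C)[CH2:6][CH2:9][C@@H:1]1[Se]C`

The pair shown is made of two reactions of a single class: from left to right as drawn, a 1,3-dipolar cycloaddition of an azomethine ylide to an alkene each time.

The trifluoromethyl member and the methylseleno member start from one and the same ylide: C4 carries a vinyl group and is double-bonded to N3, N3 carries a methyl group and the positive charge, and C6 is a methylene end with the negative charge. Its partner on the left-hand side is a monosubstituted alkene each time, with C1 double-bonded to C9 and C9 a methylene end. On the right-hand side of each reaction stands one molecule, a saturated ring of five atoms: N3, C4, C1, C9 and C6. Two bonds are new there: C4-C1 forms and C6-C9 forms. C4-N3 drops to a single bond, and C1-C9 drops to a single bond. Both formal charges are gone. The one group that is changed sits on C1: a trifluoromethyl group in the trifluoromethyl member, bonded through its carbon, and a methylseleno group in the methylseleno member, bonded through selenium. On the left-hand side C1 is an alkene carbon, on the right-hand side a ring carbon, and on both sides the group stands directly on an atom whose bonds change.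

Reaction energies are ranked with their signs, the more negative being the lower, and not ranked at 1.0 kcal/mol or less apart; neither the kind of energy nor the medium changes: each number is an electronic reaction energy in the gas phase; a reaction energy is, for both members, the difference between the separate, relaxed molecules of the two sides, left-hand side subtracted from right-hand side; at neither level is a structure relaxed again: reactants and products stand as optimised at B3LYP-D3(BJ)/def2-SVP.

Taken at B3LYP-D3(BJ)/def2-SVP, the reaction energy is -65.5 kcal/mol in the trifluoromethyl member's case and -60.1 kcal/mol in the methylseleno member's: a difference of 5.4 kcal/mol, and the trifluoromethyl member lies lower.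

The reaction energies at B3LYP-D3(BJ)/def2-TZVP are -57.0 kcal/mol (the trifluoromethyl member) and -53.7 kcal/mol (the methylseleno member); the two differ by 3.3 kcal/mol, with the trifluoromethyl member the lower.

The difference, the methylseleno member's reaction energy less the trifluoromethyl member's, is what a formal exchange would cost or give: the methylseleno member's reaction forwards together with the trifluoromethyl member's backwards.

Between B3LYP-D3(BJ)/def2-SVP and B3LYP-D3(BJ)/def2-TZVP the shifts in reaction energy are +8.5 kcal/mol for the trifluoromethyl member, +6.4 kcal/mol for the methylseleno member: the difference goes from +5.4 kcal/mol to +3.3 kcal/mol, a change of 2.1 kcal/mol.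

The count for this class covers 381 pairs built from 354 reactions: a pair's difference changes by a median of 0.5 kcal/mol, against 6.7 kcal/mol for a reaction energy alone, both as sizes; in eight pairs out of ten the change is 1.1 kcal/mol or less; 298 pairs can be ranked at B3LYP-D3(BJ)/def2-SVP, and at B3LYP-D3(BJ)/def2-TZVP the ranking is unchanged in 260, reversed in none and lost, as too close, in 38; that count includes this pair.

For one more pair from the class, the difference at B3LYP-D3(BJ)/def2-SVP is kept as the estimate at B3LYP-D3(BJ)/def2-TZVP, with 1.1 kcal/mol either way covering eight cases out of ten; the lower member stays the lower in 260 of 298 pairs that can be ranked; for a single reaction energy the median shift is 6.7 kcal/mol, two times the difference's 0.5 kcal/mol or more; whether either level is right in itself, these counts do not say.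

Carried over unchanged, this pair's difference would be off by 2.1 kcal/mol, outside the 1.1 kcal/mol allowed; the ranking is the same both times: the trifluoromethyl member lies lower at B3LYP-D3(BJ)/def2-SVP and at B3LYP-D3(BJ)/def2-TZVP.

How often such an estimate holds was counted on some computed cases of the class; for further cases it may hold less often.

The reaction energies are better taken from ωB97M-V/def2-TZVP, which on the same geometries gives -72.5 kcal/mol for the trifluoromethyl member and -68.5 kcal/mol for the methylseleno member.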